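A forecaster working blind could see the two structures, the bonds that change, the level, the medium and the question asked, and it could see no number of the calculation. The reaction as drawn is `C[C:4](=[CH2:6])/[CH:3]=[CH:8]/C.O=[N+]([O-])[C:7]#[C:5]C(F)(F)F>>C[C:4]1=[CH:3][C@H:8](C)[C:5](C(F)(F)F)=[C:7]([N+](=O)[O-])[CH2:6]1`. The step drawn here, read from left to right, is a Diels-Alder reaction with an alkyne as the dienophile. Partner A is `[CH2:6]=[C:4](C)/[CH:3]=[CH:8]/C`, which bears C3, C4, C6 and C8, and partner B is `O=[N+]([O-])[C:7]#[C:5]C(F)(F)F`, which bears C5 and C7. In partner A one methyl group stands on C4 and another on C8; in partner B the nitro group stands on C7 and the trifluoromethyl group on C5. The new bonds are C6-C7 and C8-C5, and they close a six-membered ring. Within that ring C6-C4 drops to a single bond, C3-C8 drops to a single bond and C4-C3 rises to a double bond. C7-C5 is a triple bond in partner B and a double bond in the product.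

The forecaster reasoned that the nitro and trifluoromethyl groups would make partner B extremely electron-poor. It reasoned that the methyl groups of partner A would push electron density toward the ends of the diene. From such a pairing a small frontier gap should follow, and the barrier should be low. The forecaster expected the transition state to sit early, with both forming bonds still long. The forecaster judged that C5 would be the electrophilic site, since bonding there would let a developing negative charge spread onto the nitro group through C7. The forecaster expected the trifluoromethyl group on C5 to add polarization in the same direction (probably a mistake, since that group tends to make the far carbon, C7, more electrophilic and so opposes the nitro group). The forecaster reasoned that this electronic pull would outweigh the cost of the methyl group on C8. C8-C5 should therefore be the shorter forming bond, and C6-C7 should stay the longer one.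

The calculation takes over from here. Unless the sentence names something else, read every energy as electronic energy at ωB97M-V/def2-TZVP on geometries from B3LYP-D3(BJ)/def2-SVP in the gas phase and every barrier as measured from the separated molecules. Among the frontier orbitals lie the HOMO of partner A at -6.1 eV at B3LYP-D3(BJ)/def2-SVP and the LUMO of partner B at -3.7 eV at B3LYP-D3(BJ)/def2-SVP. The gap from the HOMO of partner B to the LUMO of partner A at B3LYP-D3(BJ)/def2-SVP, 8.4 eV, is larger than the gap from the HOMO of partner A to the LUMO of partner B at B3LYP-D3(BJ)/def2-SVP, 2.4 eV.

How high is the climb to the saddle point? One set of structures, the saddle point and the minima on both sides as optimised at B3LYP-D3(BJ)/def2-SVP, gives a barrier in electronic energy above the separated molecules in the gas phase of 5.0 kcal/mol at M06-2X/6-31G(d), 7.7 kcal/mol at M06-2X/def2-TZVP and 7.8 kcal/mol at ωB97M-V/def2-TZVP. The blind forecast of 12.0 kcal/mol for the barrier in electronic energy above the separated molecules at ωB97M-V/def2-TZVP//B3LYP-D3(BJ)/def2-SVP in the gas phase was 4.2 kcal/mol too high. Across the step as a whole stands a -85.7 kcal/mol reaction energy at ωB97M-V/def2-TZVP//B3LYP-D3(BJ)/def2-SVP in the gas phase, in electronic energy, between the separate, relaxed molecules of the two sides. What does the saddle point cost each molecule? The electronic distortion energy of partner A at B3LYP-D3(BJ)/def2-SVP in the gas phase, 10.5 kcal/mol, is smaller than that of partner B, 12.4 kcal/mol. Beside these distortions stands an electronic interaction energy of -21.4 kcal/mol between the two distorted partners at the transition state at B3LYP-D3(BJ)/def2-SVP in the gas phase.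

Next comes the geometry. The path has a single stage. The optimised saddle point has a C6-C7 distance of 2.22 Å at the transition state. The forecast of 2.45 Å for C6-C7 was 0.23 Å too long. The other new bond appears as a C8-C5 distance of 2.62 Å. The forecast of 2.15 Å for C8-C5 was 0.47 Å too short. The path ends with a C6-C7 distance of 1.50 Å at the product end of the path and a C8-C5 distance of 1.51 Å.

How far have the bonds come? By bond order is meant the Wiberg bond order in the IAO basis, by charge the IAO charge, at B3LYP-D3(BJ)/def2-SVP. The two new bonds appear as C6-C7 with a bond order of 0.28 at the transition state and C8-C5 with a bond order of 0.16. Within the diene framework the saddle point carries C4-C3 with a bond order of 1.24, C6-C4 with a bond order of 1.55 and C3-C8 with a bond order of 1.64. The alkyne unit carries C7-C5 with a bond order of 2.45. C6-C7 has covered 27% of the way to its product bond order, and C8-C5 has covered 16% of the way to its product bond order. On average the two forming bonds stand at 21% of their change in bond order. As to the look of the transition state, the blind forecast that the transition state would be early holds: this is an early transition state.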